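`CC(C)(Cl)[C:8]#[CH:6].C1CO[BH:1]O1`

The bonds to account for are C8-B1 and C6-H1, which form, and B1-H1, which breaks, in the reaction `CC(C)(Cl)[C:8]#[CH:6].C1CO[BH:1]O1>>CC(C)(Cl)[C:8](=[CH2:6])[B:1]1OCCO1`. The step drawn here, read from left to right, is a hydroboration of an alkyne by a free monomeric borane, boron and hydrogen adding to one side over four centres. The alkyne, `CC(C)(Cl)[C:8]#[CH:6]`, is terminal: C6 carries one hydrogen atom, and C8, its partner in the triple bond, carries a saturated carbon that bears two methyl groups and one chlorine atom. That saturated carbon is the one substituent of the alkyne, and it stands on C8, the atom that receives boron. The borane, `C1CO[BH:1]O1`, is a five-membered ring of B1, two oxygen atoms and two methylene carbons, with each oxygen atom bonded to B1 and to one methylene carbon. Beyond these two ring oxygens, B1 carries H1, the hydrogen that C6 receives. In the product, `CC(C)(Cl)[C:8](=[CH2:6])[B:1]1OCCO1`, C8-C6 is drawn as a double bond, C8 bears the boron ring and the chlorine-bearing carbon, and C6 is a methylene end with two hydrogen atoms, the former H1 among them. B1 now bears carbon in the place of hydrogen. In the steps of this class two molecules meet at the saddle point; either barrier is a height above the separated molecules; energies, harmonic frequencies and geometries are from B3LYP-D3(BJ)/def2-SVP, each gas ideal, 1 atm, 298.15 K. A free energy of activation holds more than the electronic barrier: the changes in zero-point energy and thermal enthalpy, and the entropy change times minus the temperature. A correction of +12.5 kcal/mol leads from this step's barrier of 29.3 kcal/mol in electronic energy to 41.8 kcal/mol in free energy. By itself the entropy term is +12.9 kcal/mol: two molecules that moved freely are one unit at the saddle point, and that motion is now vibration. Over 126 counted steps of the class: a median correction of +12.8 kcal/mol, +11.2 kcal/mol to +14.2 kcal/mol for four in five; this step's correction lies inside that range. Expect a further step's barrier in free energy to be its electronic barrier plus 12.8 kcal/mol, with a margin of 1.6 kcal/mol, as in at least four of five counted steps of the class. Here: 29.3 kcal/mol plus 12.8 kcal/mol makes 42.1 kcal/mol, against 41.8 kcal/mol computed: 0.3 kcal/mol apart, inside the margin.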